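`O(C[C@@H]1C[C@H]2C[C@H]2N1)c1cncc(c1)-c1nnc(o1)[CH:1]=[CH2:2].C[C:8](C)C`

B: How close do C2 and C8 stand at the saddle point, and how high is the climb to it?
A: Take the drawn reaction: `O(C[C@@H]1C[C@H]2C[C@H]2N1)c1cncc(c1)-c1nnc(o1)[CH:1]=[CH2:2].C[C:8](C)C>>c1(OC[C@H]2N[C@H]3[C@@H](C2)C3)cc(cnc1)-c1nnc([CH:1][CH2:2][C:8](C)(C)C)o1`. As drawn, the step is an attack of a carbon radical on the methylene end of a vinyl arene.
B: Which bonds change?
A: One new bond forms, C2-C8. C2-C1 becomes a single bond. Nothing breaks as drawn.
B: What sits on the reacting atoms?
A: C8 carries three methyl groups. C2 is a methylene carbon with two hydrogens. C1 carries one hydrogen and a ring carbon.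
B: And that ring?
A: It is five-membered, with two nitrogens and one oxygen, and it bears a pyridine ring. The product is drawn with its radical centre on C1.
B: What is open, then? How far apart are C2 and C8 in the transition structure, and what has happened to C2-C1 there?
A: The transition state shows C2-C8 at 2.36 Å in the transition structure.
B: And C2-C1 across the three pictures?
A: The computation shows C2-C1 of length 1.33 Å at the start of the path, a C2-C1 distance of 1.35 Å in the transition structure and a C2-C1 distance of 1.49 Å at the product end.
B: What about the new bond in the product?
A: The computed structure shows C2-C8 at 1.55 Å in the path's last minimum.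
B: Now the climb. What are the energies counted in?
A: Throughout, values are gas-phase electronic energy, counted from the complex of the two partners. The source of both geometries and energies is a neural network potential, OrbMol v2.
B: How high is it, then?
A: This step has a barrier that comes to 6.1 kcal/mol. The barrier is counted from one conformer and arrangement of the partners, and a lower one may exist.
B: And the energy of the product side?
A: The step comes out with a reaction energy of -27.1 kcal/mol between the minima at either end. The potential was built to copy ωB97M-V in def2-TZVPD.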